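The forecaster could see the drawn structures, the list of bonds that change, the method and the medium. It could see no energy, no length and no bond order from the calculation. The starting molecule is `C=C(O)N(C)NC`, with labels `C=[C:2](O)[N:9](C)[NH:4][CH3:5]`. C2 carries a hydroxyl group, a terminal methylene and the nitrogen N9. N9 bears a methyl group and is joined to N4, and N4 carries the methyl carbon C5, one of whose hydrogens is H5.

What has to happen? The molecule falls apart into `[CH2-:5]/[NH+:4]=[N:9]\C` and `[H]/[O+]=[CH:2]\[CH2-]`. C5-H5 breaks, C2-H5 forms and N9-C2 breaks. The atoms C5, N4, N9, C2 and H5 close a ring of five atoms at the transition state. As drawn, both fragments carry a formal positive and a formal negative charge.

How did the forecast run from there? The forecaster reasoned that two charge-separated fragments would be poorly stabilised in the gas phase. It thought that the hydroxyl group could not give up its proton within the molecule, and it thought that the methyl group on N9 would offer only weak support. From this the forecaster concluded that the step should cost a great deal of energy. The transition state was therefore expected to lie toward the product side, with H5 expected to be largely transferred and N9-C2 expected to be markedly stretched. For C5-H5 the forecaster pictured a distance clearly beyond an ordinary bond of carbon to hydrogen, with H5 expected to be still short of its final place on C2. The forecaster argued that N9-C2 should carry the charge separation and should thus be quite long. The forecaster judged that the ring would lack any special delocalisation, so the barrier should be very large.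

Where is the hydrogen at the saddle point? The optimised reactant has C5-H5 at 1.11 Å at the reactant end of the path, and then comes C5-H5 at 1.50 Å at the transition state. On this distance, the forecast of 1.45 Å for C5-H5 was 0.05 Å too short, which counts as a hit. The hydrogen's new partner can be set beside the old one: C5-H5 at the transition state, 1.50 Å, is longer than C2-H5, 1.31 Å.

How long is the bond between the two fragments? The path starts with N9-C2 at 1.39 Å at the reactant end of the path, and the saddle point shows N9-C2 at 2.03 Å at the transition state. The forecast of 2.05 Å for N9-C2 was 0.02 Å too long, which counts as a hit.

How far have the bonds come? A convention is needed here: by bond order is meant the Wiberg bond order in the IAO basis, by charge the IAO charge, at B3LYP-D3(BJ)/def2-SVP. For the three bonds in turn, C2-H5 has made 59% of its change in bond order at the transition state, C5-H5 has made 58% of its change in bond order and N9-C2 has made 61% of its change in bond order. As an overall figure, the three forming and breaking bonds have made 59% of their change in bond order on average. The two bonds of the N9, N4, C5 chain appear as N9-N4 with a bond order of 1.24 and C5-N4 with a bond order of 1.21. As for the course of the path, the path has a single stage. Now the place of the saddle point along it: the blind forecast that the transition state would be late does not hold: the saddle point is central.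

What does the step cost? The energies follow one convention: barriers are counted from the minimum at the reactant end of the path; unless something else is named they are given in electronic energy, in the gas phase, at M06-2X/def2-TZVP//B3LYP-D3(BJ)/def2-SVP. Between the two ends, the calculation finds a 25.6 kcal/mol reaction energy in electronic energy between the minima at the two ends of the path at M06-2X/def2-TZVP//B3LYP-D3(BJ)/def2-SVP in the gas phase. The climb to the saddle point is a barrier in electronic energy above the minimum at the reactant end of the path at M06-2X/def2-TZVP//B3LYP-D3(BJ)/def2-SVP in the gas phase that comes to 81.4 kcal/mol. Set against this, the blind forecast of 55.0 kcal/mol for the barrier in electronic energy above the minimum at the reactant end of the path at M06-2X/def2-TZVP//B3LYP-D3(BJ)/def2-SVP in the gas phase was 26.4 kcal/mol too low.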